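Start with what hangs on the reacting atoms. In `CC(=O)[C:5]#[N+:2][O-:3]` an acetyl group sits directly on C5, the carbon of the C5-N2 triple bond, with the formal plus charge on N2 and the formal minus charge on O3. In `c1cncc([C:1]#[CH:8])c1` a pyridine ring sits on C1 of the alkyne, and C8 at the other end carries a hydrogen. The product is drawn as `CC(=O)[c:5]1[n:2][o:3][cH:8][c:1]1-c1cccnc1`.

As drawn, from left to right, this step is a 1,3-dipolar cycloaddition of a nitrile oxide to an alkyne.

Two new bonds stand on the product side: C5-C1 joins the nitrile oxide carbon to the alkyne carbon bearing the pyridine ring, and O3-C8 joins the oxygen to the alkyne carbon bearing the hydrogen. No connection between two atoms is gone; what is gone are the triple bonds of the two starting molecules, C5-N2 and C1-C8, each drawn as a ring bond in the product. The new isoxazole ring has five atoms, in the order C5, N2, O3, C8, C1, and the product is drawn with no formal charges. The acetyl group on C5 and the pyridine ring on C1 are on neighbouring ring carbons, and the hydrogen-bearing C8 is bonded to O3.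

The geometries come from B3LYP-D3(BJ)/def2-SVP and stay the same at both levels; each reaction energy is taken between the separate, relaxed molecules of the two sides; electronic energies in the gas phase are used throughout. The reaction energy of this step is -81.5 kcal/mol at B3LYP-D3(BJ)/def2-SVP, -74.8 kcal/mol at B3LYP-D3(BJ)/def2-TZVP; that is a shift of +6.7 kcal/mol. Over 231 counted steps of this class, shifts run from +5.4 kcal/mol to +7.7 kcal/mol in eight cases of ten, with a median of +6.5 kcal/mol; this step is among those counted and lies inside that span. With a further step of this class in hand, the estimate of the reaction energy at B3LYP-D3(BJ)/def2-TZVP is the value at B3LYP-D3(BJ)/def2-SVP plus 6.5 kcal/mol, give or take 1.2 kcal/mol, as far as that span reaches from the median; that margin is on the change of level alone. This step by the rule: -81.5 kcal/mol plus 6.5 kcal/mol comes to -75.0 kcal/mol, against -74.8 kcal/mol at B3LYP-D3(BJ)/def2-TZVP; the difference, 0.2 kcal/mol, is inside the margin.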